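Two bonds have to be made in `O=[C:4]=[C:8](C1OCCO1)C1OCCO1.FC(F)(F)[C:7]#[CH:3]>>O=[C:4]1[C:8](C2OCCO2)(C2OCCO2)[C:7](C(F)(F)F)=[CH:3]1`, and they are C8-C7 and C4-C3. C8-C4 drops to a single bond. C3-C7, a triple bond as drawn, stands as the double bond of the four-membered ring in the product. C8 carries two five-membered rings with two oxygen atoms each, C7 carries the trifluoromethyl group, C3 carries a hydrogen, and C4 is the carbonyl carbon.

As drawn, from left to right, this step is a [2+2] cycloaddition of a ketene with an alkyne to a cyclobutenone.

Where do the structures come from? The saddle point and the minima on both sides were optimised at B3LYP-D3(BJ)/def2-SVP, and every other level here is a single point on those structures. Two questions stand open. How high is the barrier at the geometry's own level, and what do the other levels give for the barrier and for the reaction energy?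

The geometry's own level settles the first question. Unless something else is named, barriers are counted from the separated molecules and given in electronic energy, in the gas phase, at B3LYP-D3(BJ)/def2-SVP. The two molecules face a barrier that comes to 28.0 kcal/mol in electronic energy above the separated molecules at B3LYP-D3(BJ)/def2-SVP in the gas phase. The step as a whole comes with a -52.7 kcal/mol reaction energy in electronic energy between the separate, relaxed molecules of the two sides at B3LYP-D3(BJ)/def2-SVP in the gas phase.

What does B3LYP/def2-SVP give on these structures? The same saddle point carries a barrier that comes to 37.6 kcal/mol in electronic energy above the separated molecules at B3LYP/def2-SVP//B3LYP-D3(BJ)/def2-SVP in the gas phase. Beside it stands a -44.8 kcal/mol reaction energy in electronic energy between the separate, relaxed molecules of the two sides at B3LYP/def2-SVP//B3LYP-D3(BJ)/def2-SVP in the gas phase. Going from B3LYP-D3(BJ)/def2-SVP to B3LYP/def2-SVP//B3LYP-D3(BJ)/def2-SVP, in electronic energy in the gas phase, raises the barrier, counted from the separated molecules, by 9.6 kcal/mol.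

Now take PBE0-D3(BJ)/def2-SVP. The calculation has a barrier that comes to 26.0 kcal/mol in electronic energy above the separated molecules at PBE0-D3(BJ)/def2-SVP//B3LYP-D3(BJ)/def2-SVP in the gas phase. With it comes a -61.1 kcal/mol reaction energy in electronic energy between the separate, relaxed molecules of the two sides at PBE0-D3(BJ)/def2-SVP//B3LYP-D3(BJ)/def2-SVP in the gas phase. Going from B3LYP-D3(BJ)/def2-SVP to PBE0-D3(BJ)/def2-SVP//B3LYP-D3(BJ)/def2-SVP, in electronic energy in the gas phase, lowers the barrier, counted from the separated molecules, by 2.0 kcal/mol.

What happens when PBE0-D3(BJ)/def2-TZVP takes its place? The saddle point then carries a barrier that comes to 32.0 kcal/mol in electronic energy above the separated molecules at PBE0-D3(BJ)/def2-TZVP//B3LYP-D3(BJ)/def2-SVP in the gas phase. The two sides are joined by a -50.7 kcal/mol reaction energy in electronic energy between the separate, relaxed molecules of the two sides at PBE0-D3(BJ)/def2-TZVP//B3LYP-D3(BJ)/def2-SVP in the gas phase. Going from B3LYP-D3(BJ)/def2-SVP to PBE0-D3(BJ)/def2-TZVP//B3LYP-D3(BJ)/def2-SVP, in electronic energy in the gas phase, raises the barrier, counted from the separated molecules, by 4.0 kcal/mol.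

Two levels remain, and M06-2X/6-311+G(d,p) is the next to ask. Its single point yields a barrier that comes to 37.7 kcal/mol in electronic energy above the separated molecules at M06-2X/6-311+G(d,p)//B3LYP-D3(BJ)/def2-SVP in the gas phase. Beside that barrier stands a -47.0 kcal/mol reaction energy in electronic energy between the separate, relaxed molecules of the two sides at M06-2X/6-311+G(d,p)//B3LYP-D3(BJ)/def2-SVP in the gas phase. Going from B3LYP-D3(BJ)/def2-SVP to M06-2X/6-311+G(d,p)//B3LYP-D3(BJ)/def2-SVP, in electronic energy in the gas phase, raises the barrier, counted from the separated molecules, by 9.7 kcal/mol.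

What, finally, does ωB97X-D/6-311+G(d,p) give? Its single point yields a barrier that comes to 36.9 kcal/mol in electronic energy above the separated molecules at ωB97X-D/6-311+G(d,p)//B3LYP-D3(BJ)/def2-SVP in the gas phase. The step comes with a -50.6 kcal/mol reaction energy in electronic energy between the separate, relaxed molecules of the two sides at ωB97X-D/6-311+G(d,p)//B3LYP-D3(BJ)/def2-SVP in the gas phase. Going from B3LYP-D3(BJ)/def2-SVP to ωB97X-D/6-311+G(d,p)//B3LYP-D3(BJ)/def2-SVP, in electronic energy in the gas phase, raises the barrier, counted from the separated molecules, by 8.9 kcal/mol.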